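At the reactant end of the path stand two separate molecules, `O=[N+]([O-])c1ccc([C:3]#[N+:7][O-:9])cc1` and `C[C:4]1=[CH:8]C1`. In the first, C3 hangs on a benzene ring that carries a nitro group at the opposite position, and it is drawn with a triple bond to N7, which bears a formal positive charge and holds the negatively charged O9. In the second, a ring of three carbons contains the double bond C4-C8, with a methyl group on C4 and a hydrogen on C8.

What has to happen to reach `C[C@@:4]12C[C@@H:8]1[O:9][N:7]=[C:3]2c1ccc([N+](=O)[O-])cc1`? The bond C3-C4 forms and the bond O9-C8 forms. C3-N7 drops to a double bond, and C4-C8 drops to a single bond. The product therefore has a new ring made of C3, C4, C8, O9 and N7, which shares the C4-C8 edge with the small carbon ring. The reacting atoms at the transition state form a ring of five.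

Three things are open. How high does the energy stand along the way? Where on the path does the transition state lie? And how far has each of the two new bonds come at each point?

Two conventions are needed to read what comes next. For the energies, the level is B3LYP-D3(BJ)/def2-SVP in the gas phase and the energies are given in electronic energy, unless something else is named; a barrier is counted from the complex of the two partners. For the bonds, by bond order is meant the Wiberg bond order in the IAO basis.

The place to look near the start of the stretch is the pair of gaps between the two molecules, carbon to carbon on one side and oxygen to carbon on the other. In the calculation, 4% into the stretch of the path in which the bonds change, the electronic energy at B3LYP-D3(BJ)/def2-SVP in the gas phase stands at 10.8 kcal/mol above the complex of the two partners; C3-C4 is 2.59 Å long (bond order 0.06), O9-C8 is 2.51 Å long (0.07).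

Does the path pause anywhere between the two ends? By the computed profile, the path runs in one stage.

Where is the top? On the optimised path, the transition state lies at 26% of the stretch of the path in which the bonds change. As a verdict on that position, judged by how far the bond changes have come, the transition state is early.

How high is the top? The path's own energy gives a 14.9 kcal/mol barrier in electronic energy above the complex of the two partners at B3LYP-D3(BJ)/def2-SVP in the gas phase. A second energy on the same geometries yields a 17.2 kcal/mol barrier in electronic energy above the complex of the two partners at ωB97M-V/def2-TZVP//B3LYP-D3(BJ)/def2-SVP in the gas phase.

Do the two new bonds share the work at the top? There, C3-C4 and O9-C8 are about equally far along at the transition state.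

Where does each of them pass the middle of its own change? For the carbon-carbon contact, C3-C4 reaches half of its change at 45% of the stretch of the path in which the bonds change. For the oxygen-carbon contact, O9-C8 reaches half of its change at 51% of that stretch.

What remains is the product side, where the same two distances and the energy are again the things to look at. Here 76% into the stretch of the path in which the bonds change, the electronic energy at B3LYP-D3(BJ)/def2-SVP in the gas phase stands at 21.7 kcal/mol below the complex of the two partners; C3-C4 is 1.72 Å long (bond order 0.86), O9-C8 is 1.84 Å long (0.72).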